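Notes on one step, as drawn: `[nH:7]1[c:3](=[O:6])cccc1.CC(C)(C)O[C@:11](Oc1ccccc1)([N@@H+:2](C1CCCCC1)[C@@H]1CN(Cc2ccccc2)C[C@H]1c1ccccc1)[O-:5]>>c1ccc(cc1)CN1C[C@H]([C@@H](C1)[N:2](C1CCCCC1)[C@@:11](OC(C)(C)C)([OH:5])Oc1ccccc1)c1ccccc1.[c:3]1([n:7]cccc1)[OH:6]`

On first seeing these structures, the forecaster pictured the pyridone as a shuttle bridging the two charged ends of the substrate.

What happens here is a proton relay via 2-pyridone which converts a zwitterionic tetrahedral adduct into the neutral form.

Reading the drawing: in the reactants H7 is bonded to N7 of the pyridone and H2 to N2 of the substrate, with the formal negative charge on O5 and the formal positive charge on N2. In the products the former H7 is bonded to O5 and the former H2 to O6. Two bonds form, O5-H7 and H2-O6, and two break, N2-H2 and N7-H7.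

Now the forecaster's reasoning, for my later self. It expected the charge-separated substrate to be poorly stabilised in the gas phase. The forecaster reasoned that O5 should be a strongly basic alkoxide and that N2 should carry an acidic proton. It argued that neutralising this charge separation should release a lot of energy, and it thought that this release should outweigh the cost of moving the pyridone to its hydroxy tautomer. The forecaster reasoned that the barrier should follow from that driving force, and it judged that few heavy atoms should have to move.

On the lengths, the forecaster pictured two uneven transfers. It reasoned that the alkoxide should pull H7 first because the contact between O5 and H7 should be short in the reactant. The forecaster expected H7 to have moved a good distance toward O5 at the saddle. It reasoned that growing negative charge on the pyridone should then make O6 basic enough to draw H2 from N2, so H2 should stand nearer N2 than O6 in the transition state.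

Energy comes next. On that side, gas-phase electronic energy is meant, measured from the minimum at the start of the path; at the reactant end the molecules form a single complex.

A neural network potential named OrbMol v2 gave the geometries and energies.

For this step the computation finds a barrier that comes to 8.2 kcal/mol. The blind guess of 2.0 kcal/mol for the barrier lies 6.2 kcal/mol under the calculated value. This step carries a 0.8 kcal/mol reaction energy between the two end minima, where the products lie together as one complex. A single conformer and arrangement of the partners was followed, and a lower one may exist.

Then the geometry, beginning with the two bonds that break. In the reactant the computed structure shows N2-H2 of length 1.04 Å at the reactant end of the path and N7-H7 at 1.04 Å at the path's reactant end. N2-H2 in the transition state, 1.21 Å, is shorter than N7-H7, 1.51 Å.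

A second measure helps here: GFN2-xTB gave the bond orders, of Wiberg's kind. The saddle point has N2-H2 with a bond order of 0.52 at the transition state and N7-H7 with a bond order of 0.21. Two further bonds belong in these notes, and the same structure has C11-O5 with a bond order of 1.07 and O6-C3 with a bond order of 1.31.

Over to the bond that forms at O5. The saddle point has O5-H7 with a bond order of 0.65, and the computed geometry puts O5-H7 at 1.06 Å at the saddle. The guess of 1.20 Å for O5-H7 is 0.14 Å longer than the calculated value. In the product the computed structure has O5-H7 of length 0.99 Å at the path's product end and H2-O6 at 0.99 Å at the path's product end.

Last item, the bond that forms at O6. Its saddle-point entry is H2-O6 with a bond order of 0.35 in the transition state, and the same geometry has H2-O6 of length 1.31 Å at the saddle. The guess of 1.45 Å for H2-O6 is 0.14 Å longer than the calculated value. The potential was built to copy ωB97M-V with def2-TZVPD. One shift fitted to DFT on like steps lowered the energy of the saddle point by three tenths of a kcal/mol. The electronic energies include no zero-point energy, and a hydrogen moves in this step.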